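You asked: how far does the barrier of this pyrone cycloaddition move when the cyclopropyl group on the alkene is exchanged for a trifluoromethyl group?

Let us begin with the drawing, since a good deal can be read from it. The cyclopropyl member is drawn like this: `O=c1o[cH:1][cH:9][cH:8][cH:7]1.C1CC1[CH:2]=[CH2:6]>>O=C1O[C@@H:1]2[CH:9]=[CH:8][C@H:7]1[C@@H:2](C1CC1)[CH2:6]2`. For the trifluoromethyl member the pyrone `O=c1[cH:7][cH:8][cH:9][cH:1]o1` stays and the alkene becomes `[CH2:6]=[CH:2]C(F)(F)F`. In the pyrone, C7 stands next to the carbonyl carbon and C1 stands next to the ring oxygen. On the alkene, C2 carries the group that varies, while C6 is a plain methylene end. The new bonds are C7-C2 and C1-C6. In the product, C2-C6 drops to a single bond and C8-C9 rises to a double bond. The varied group therefore sits directly on an atom that gains a bond.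

Before any energy, let us hear what a forecaster expected from the structures alone. The forecaster reasoned that the ester group of the pyrone would pull density out of the ring and leave C1 the most electrophilic terminus. A cyclopropyl group on C2 should push density toward C6 and favour that attack. A trifluoromethyl group should pull density from the alkene and make C6 less nucleophilic. The forecaster thought that two electron-poor partners would rely on weaker orbital overlap. The forecaster concluded that the cyclopropyl member would have the clearly lower barrier, with a clear gap between the two.

Unless something else is named, barriers are counted from the separated molecules and given in electronic energy, in the gas phase, at ωB97M-V/def2-TZVP//B3LYP-D3(BJ)/def2-SVP. On the order of the two members, the blind forecast that the cyclopropyl member would have the lower barrier does not hold: the barrier in electronic energy above the separated molecules at ωB97M-V/def2-TZVP//B3LYP-D3(BJ)/def2-SVP in the gas phase for the trifluoromethyl member, 19.3 kcal/mol, is lower than that for the cyclopropyl member, 20.4 kcal/mol. The blind forecast of 3.0 kcal/mol for the gap by which the cyclopropyl member would lie below the other, both barriers taken in electronic energy above the separated molecules at ωB97M-V/def2-TZVP//B3LYP-D3(BJ)/def2-SVP in the gas phase, came out 4.1 kcal/mol too large. Put as one difference in the calculation, the barrier in electronic energy above the separated molecules at ωB97M-V/def2-TZVP//B3LYP-D3(BJ)/def2-SVP in the gas phase of the trifluoromethyl member lies 1.1 kcal/mol below that of the cyclopropyl member.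

Now take each transition state, one bond at a time. The group stands on C2. The bond to ask about now is C7-C2, the one that joins C2 to the pyrone. In the optimised structures, C7-C2 at the transition state of the trifluoromethyl member, 2.29 Å, is shorter than that bond at the transition state of the cyclopropyl member, 2.36 Å. The other new bond closes at the methylene end, and there C1-C6 at the transition state of the trifluoromethyl member, 2.13 Å, is longer than that bond at the transition state of the cyclopropyl member, 2.08 Å.

A word on terms: by bond order is meant the Wiberg bond order in the IAO basis, at B3LYP-D3(BJ)/def2-SVP. With that measure in hand, the mean share of their change in bond order that the two forming bonds have made at the transition state of the cyclopropyl member, 40%, and that at the transition state of the trifluoromethyl member, 39%, are about the same. The transition state is early in both members.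

How evenly do the two forming bonds change? The synchronicity at the transition state of the cyclopropyl member, 0.83, is smaller than that at the transition state of the trifluoromethyl member, 0.91.

Where does the step end? The reaction energy in electronic energy between the separate, relaxed molecules of the two sides at ωB97M-V/def2-TZVP//B3LYP-D3(BJ)/def2-SVP in the gas phase for the trifluoromethyl member, -32.7 kcal/mol, is lower than that for the cyclopropyl member, -30.7 kcal/mol.

Seen from the level of the geometries, the barrier in electronic energy above the separated molecules at B3LYP-D3(BJ)/def2-SVP in the gas phase for the cyclopropyl member, 16.4 kcal/mol, is higher than that for the trifluoromethyl member, 14.4 kcal/mol.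

And the C7-C2 distance at the transition state: does it go along with the barrier?

In this pair the lower barrier in electronic energy above the separated molecules at ωB97M-V/def2-TZVP//B3LYP-D3(BJ)/def2-SVP in the gas phase goes with the shorter C7-C2 distance at the transition state.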